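The bonds at stake in `CCC[C@H:5]([C:8]#[CH:6])[O:3][S:7]C>>CCC[CH:5]=[C:8]=[CH:6][S@@:7](C)=[O:3]` are these: C6-S7 forms and C5-O3 breaks. The step drawn here, read from left to right, is a [2,3]-sigmatropic rearrangement of a propargylic sulfenate to an allenyl sulfoxide. The left side is a single open-chain molecule, and every change happens inside it. C5 is the carbon that carries the oxygen: it bears one hydrogen, a straight propyl chain, O3 and C8, four different groups, and the drawing fixes its configuration. C8 is the inner carbon of the alkyne and bears no hydrogen; it is joined to C5 on one side and by a triple bond to C6 on the other. C6 is the end carbon of the alkyne and bears one hydrogen. O3 links C5 to S7, and S7 carries a methyl group and has two bonds as drawn. The propyl chain and the methyl group take no part in the bond changes. At the saddle point the reacting atoms form a ring of five atoms: O3, S7, C6, C8 and C5. Besides the new C6-S7 bond and the lost C5-O3 bond, three other bonds change: C6-C8 drops to a double bond, C8-C5 rises to a double bond, and O3-S7 rises to a double bond. The product, `CCC[CH:5]=[C:8]=[CH:6][S@@:7](C)=[O:3]`, has a new allene chain running C5, C8, C6, with C6 now bearing S7. O3 now stands on S7 alone, and S7 bears O3, the methyl group and C6. The drawn stereocentre is now S7. Gas phase, electronic energies, barriers from the reactant at its lowest located minimum; the geometries come from B3LYP-D3(BJ)/def2-SVP. This step's barrier reads 21.4 kcal/mol at B3LYP-D3(BJ)/def2-SVP and 23.7 kcal/mol at ωB97M-V/def2-TZVP, a move by +2.3 kcal/mol. The class's own record, 65 steps computed alike: a median move of +1.4 kcal/mol, eight of ten from 0.0 kcal/mol to +2.8 kcal/mol: this step lies inside that span. In eight of ten or more of these steps the class's median, added to the barrier at B3LYP-D3(BJ)/def2-SVP, gave the barrier at ωB97M-V/def2-TZVP to within 1.4 kcal/mol: on a next step of the class computed alike allow for that much. This step's own sum, 22.8 kcal/mol, misses its barrier at ωB97M-V/def2-TZVP by 0.9 kcal/mol: within the allowance; without the median added the miss is 2.3 kcal/mol; this step is one of the 65 steps counted.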